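A: Two bonds have to be made or broken in `COc1ccc(CC[S@@H+:4][SiH2-:5])cc1>>COc1ccc(CC[S:4][SiH3:5])cc1`: Si5-H4 forms and S4-H4 breaks.

B: Read the left side for me.

A: S4 carries the positive formal charge and is bonded to H4, to Si5 and to the two-carbon chain that leads to the methoxy-bearing ring. Si5 carries the negative formal charge and has two further hydrogens. On the right both formal charges are gone: S4 is neutral with two bonds, and Si5 has three hydrogens, the former H4 among them.

B: So H4 travels between two neighbours, and Si5-S4 is drawn on both sides?

A: Yes, and the aryl end stands unchanged throughout. The step drawn here, read from left to right, is a shift of a hydrogen from sulfur to silicon in the Lewis adduct of a silylene with a single thiol molecule, the second half of the insertion into the S-H bond, computed in the gas phase.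

B: What is open, then? How high is the saddle point between these two structures? How does that height move with the settings of the calculation? Where does the path end?

A: Take the height first. Here the level is ωB97M-V/def2-TZVP//B3LYP-D3(BJ)/def2-SVP in the gas phase, energies are told in electronic energy and a barrier is measured from the reactant at its lowest located minimum, save where something else is named. The saddle point of this step comes with a 22.0 kcal/mol barrier above the reactant at its lowest located minimum, in electronic energy at ωB97M-V/def2-TZVP//B3LYP-D3(BJ)/def2-SVP in the gas phase.

B: That is one number for one saddle point. What becomes of it when the energy method changes and the structures stay put?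

A: Keeping the structures of the saddle point and of the minima on both sides as B3LYP-D3(BJ)/def2-SVP gave them, the barrier in electronic energy above the reactant at its lowest located minimum in the gas phase is 17.9 kcal/mol at B3LYP-D3(BJ)/def2-SVP, 20.6 kcal/mol at B3LYP/6-31G(d), 19.3 kcal/mol at B3LYP-D3(BJ)/def2-TZVP, 20.0 kcal/mol at ωB97X-D/6-311+G(d,p) and 22.0 kcal/mol at ωB97M-V/def2-TZVP.

B: Now set each of them against the method that produced the geometries.

A: For the first of the three alternatives, from B3LYP-D3(BJ)/def2-SVP to B3LYP/6-31G(d)//B3LYP-D3(BJ)/def2-SVP the barrier, counted from the reactant at its lowest located minimum, rises by 2.7 kcal/mol; both barriers are in electronic energy in the gas phase. Next, from B3LYP-D3(BJ)/def2-SVP to B3LYP-D3(BJ)/def2-TZVP//B3LYP-D3(BJ)/def2-SVP the barrier, counted from the reactant at its lowest located minimum, rises by 1.4 kcal/mol; both barriers are in electronic energy in the gas phase. And for the third, from B3LYP-D3(BJ)/def2-SVP to ωB97X-D/6-311+G(d,p)//B3LYP-D3(BJ)/def2-SVP the barrier, counted from the reactant at its lowest located minimum, rises by 2.1 kcal/mol; both barriers are in electronic energy in the gas phase.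

B: All of those stay in the gas phase. What happens to the same saddle point when a continuum surrounds the molecule?

A: Going from the gas phase to a conductor-like polarizable continuum model of acetonitrile at B3LYP-D3(BJ)/def2-SVP, in electronic energy, raises the barrier, counted from the reactant at its lowest located minimum, by 2.9 kcal/mol. With the second model of that medium, going from the gas phase to the SMD (solvation model based on density) continuum model of acetonitrile at B3LYP-D3(BJ)/def2-SVP, in electronic energy, raises the barrier, counted from the reactant at its lowest located minimum, by 2.7 kcal/mol.

B: And the other medium?

A: Going from the gas phase to a conductor-like polarizable continuum model of toluene at B3LYP-D3(BJ)/def2-SVP, in electronic energy, raises the barrier, counted from the reactant at its lowest located minimum, by 1.6 kcal/mol. In turn, going from the gas phase to the SMD (solvation model based on density) continuum model of toluene at B3LYP-D3(BJ)/def2-SVP, in electronic energy, raises the barrier, counted from the reactant at its lowest located minimum, by 1.4 kcal/mol.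

B: That covers the saddle point. What lies at the end of the path, with the former H4 on Si5?

A: The path ends with a reaction energy of -46.1 kcal/mol between the minima at the two ends of the path, in electronic energy at B3LYP-D3(BJ)/def2-SVP in the gas phase.

B: And with the method we began from?

A: The step has a reaction energy of -47.2 kcal/mol between the minima at the two ends of the path, in electronic energy at ωB97M-V/def2-TZVP//B3LYP-D3(BJ)/def2-SVP in the gas phase.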